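`C[C:3](=[O:9])[C:4](c1ccncc1)=[C:6]=[O:5].C[C:7]#[CH:10]`

How high is the barrier of this step, and how far does the number differ from one level of theory to the next?

Two bonds have to be made, O9-C7 and C6-C10, in `C[C:3](=[O:9])[C:4](c1ccncc1)=[C:6]=[O:5].C[C:7]#[CH:10]>>C[c:3]1[o:9][c:7](C)[cH:10][c:6](=[O:5])[c:4]1-c1ccncc1`. Neither exists in the reactants: O9 is the carbonyl oxygen on C3 of `C[C:3](=[O:9])[C:4](=[C:6]=[O:5])c1ccncc1`, C6 is the ketene carbon that bears O5, and C7 and C10 are the two alkyne carbons of `[CH:10]#[C:7]C`. No bond is drawn as broken outright, but several are redrawn: O9-C3 drops to a single bond, C4-C6 drops to a single bond, C3-C4 rises to a double bond, and C7-C10 goes from a triple bond to a double bond. C3 keeps its methyl group and C4 its pyridyl group, while C7 carries the methyl group of the alkyne and C10 its hydrogen. The product `C[c:7]1[cH:10][c:6](=[O:5])[c:4](-c2ccncc2)[c:3](C)[o:9]1` holds a six-membered ring of O9, C3, C4, C6, C10 and C7, with O5 outside the ring as a carbonyl oxygen.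

The step drawn here, read from left to right, is a [4+2] cycloaddition of an alpha-oxoketene with an alkyne to a 4H-pyran-4-one.

The saddle point and the minima on both sides were optimised at B3LYP-D3(BJ)/def2-SVP in the gas phase, and every other level below is a single point on those geometries. Two questions are open. How high does the saddle point stand above the two molecules, and what does each level give for the reaction energy?

Barriers are counted from the separated molecules; unless something else is named they are given in electronic energy, in the gas phase, at B3LYP-D3(BJ)/def2-SVP. For the climb from the two molecules to the saddle point, the calculation gives a barrier in electronic energy above the separated molecules at B3LYP-D3(BJ)/def2-SVP in the gas phase that comes to 14.2 kcal/mol. For the whole step there is a reaction energy of -65.0 kcal/mol in electronic energy between the separate, relaxed molecules of the two sides at B3LYP-D3(BJ)/def2-SVP in the gas phase.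

Now the other levels, one at a time, beginning with the one that keeps the basis set of the optimisation. Another functional on that basis set gives a barrier in electronic energy above the separated molecules at PBE0-D3(BJ)/def2-SVP//B3LYP-D3(BJ)/def2-SVP in the gas phase that comes to 13.0 kcal/mol. The whole step comes out with a reaction energy of -72.9 kcal/mol in electronic energy between the separate, relaxed molecules of the two sides at PBE0-D3(BJ)/def2-SVP//B3LYP-D3(BJ)/def2-SVP in the gas phase. Set against B3LYP-D3(BJ)/def2-SVP, PBE0-D3(BJ)/def2-SVP//B3LYP-D3(BJ)/def2-SVP lowers the barrier, counted from the separated molecules, by 1.2 kcal/mol, both in electronic energy in the gas phase.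

Two further levels share one other basis set and differ in the functional. The first of them yields a barrier in electronic energy above the separated molecules at B3LYP/6-31G(d)//B3LYP-D3(BJ)/def2-SVP in the gas phase that comes to 18.4 kcal/mol. Its figure for the whole step is a reaction energy of -59.8 kcal/mol in electronic energy between the separate, relaxed molecules of the two sides at B3LYP/6-31G(d)//B3LYP-D3(BJ)/def2-SVP in the gas phase. Set against B3LYP-D3(BJ)/def2-SVP, B3LYP/6-31G(d)//B3LYP-D3(BJ)/def2-SVP raises the barrier, counted from the separated molecules, by 4.2 kcal/mol, both in electronic energy in the gas phase.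

The second of the pair yields a barrier in electronic energy above the separated molecules at M06-2X/6-31G(d)//B3LYP-D3(BJ)/def2-SVP in the gas phase that comes to 17.1 kcal/mol. For the whole step it has a reaction energy of -66.7 kcal/mol in electronic energy between the separate, relaxed molecules of the two sides at M06-2X/6-31G(d)//B3LYP-D3(BJ)/def2-SVP in the gas phase. Set against B3LYP-D3(BJ)/def2-SVP, M06-2X/6-31G(d)//B3LYP-D3(BJ)/def2-SVP raises the barrier, counted from the separated molecules, by 2.9 kcal/mol, both in electronic energy in the gas phase.

A final level brings a third basis set. The saddle point there stands at a barrier in electronic energy above the separated molecules at ωB97X-D/6-311+G(d,p)//B3LYP-D3(BJ)/def2-SVP in the gas phase that comes to 19.1 kcal/mol. The whole step carries a reaction energy of -60.8 kcal/mol in electronic energy between the separate, relaxed molecules of the two sides at ωB97X-D/6-311+G(d,p)//B3LYP-D3(BJ)/def2-SVP in the gas phase. Set against B3LYP-D3(BJ)/def2-SVP, ωB97X-D/6-311+G(d,p)//B3LYP-D3(BJ)/def2-SVP raises the barrier, counted from the separated molecules, by 4.9 kcal/mol, both in electronic energy in the gas phase.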